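Note to self: one dipole, one alkene, two names for the path. Start with what sits where. The dipole is `[CH2:6]=[NH+:2][CH2-:9]`. C6 and C9 are both bare methylene ends, N2 stands between them and carries one hydrogen, and there is no other group anywhere on it. As drawn, N2 has the plus charge, C9 has the minus charge, and C6-N2 is a double bond. The alkene is `C[C:4](C1CCCC1)=[CH2:7]`. C7 is a plain methylene end, while C4 holds a methyl group and a cyclopentyl ring. Neither group on C4 has a multiple bond.

Put together, the reaction as drawn is `[CH2:6]=[NH+:2][CH2-:9].C[C:4](C1CCCC1)=[CH2:7]>>C[C@:4]1(C2CCCC2)[CH2:9][NH:2][CH2:6][CH2:7]1`. Two bonds form, C6-C7 and C9-C4. C6-N2 drops to a single bond. C7-C4 drops to a single bond. A ring of five atoms closes in the product, running C4, C9, N2, C6, C7. C4 ends up with four carbon neighbours: the methyl carbon, the ring carbon of the cyclopentyl group, C7 and C9.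

Where is the fork, then? The bonds are the same on both paths, and the names differ. The exo path leads to `C[C@@:4]1(C2CCCC2)[CH2:7][CH2:6][NH:2][CH2:9]1` and the endo path leads to `C[C@:4]1(C2CCCC2)[CH2:7][CH2:6][NH:2][CH2:9]1`. These two products are mirror images, and the hand drawn is arbitrary, since each path gives both enantiomers. The names go by the methyl group on C4, the reference group for endo and exo.

What should the structures say about the two barriers? The forecaster reasoned that the dipole offered no substituent at its ends or on nitrogen. The forecaster argued that the alkene had no unsaturated group to overlap with the dipole's middle atom. The forecaster judged that the two groups on C4 would differ modestly in size. The forecaster expected that the two barriers would come out about the same.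

The setting, unless another is named: electronic energy, ωB97M-V/def2-TZVP//B3LYP-D3(BJ)/def2-SVP, the gas phase, with a barrier measured from the separated molecules. Now the two barriers. The blind forecast that the two barriers would come out about the same holds: the barrier in electronic energy above the separated molecules at ωB97M-V/def2-TZVP//B3LYP-D3(BJ)/def2-SVP in the gas phase on the endo path, 3.0 kcal/mol, and that on the exo path, 2.3 kcal/mol, are about the same. Written as a gap, the barrier in electronic energy above the separated molecules at ωB97M-V/def2-TZVP//B3LYP-D3(BJ)/def2-SVP in the gas phase of the exo path and that of the endo path lie 0.7 kcal/mol apart, which counts as about the same. The exo path and the endo path lie too close to name a winner.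

Next, the transition states themselves. Each has its reacting atoms in a ring of five atoms, with the shape exo on one path and endo on the other. Two questions go to each: where it stands along the path, and how the two new bonds compare. The bond orders are of Wiberg's kind, in the IAO basis and the charges are IAO charges, at B3LYP-D3(BJ)/def2-SVP. Position along the path comes up for both at once: the transition state is early in both paths. Now the new bonds on the exo path. C6-C7 and C9-C4 are about equally far along at the exo transition state. The same question goes to the endo path. C6-C7 and C9-C4 are about equally far along at the endo transition state.

A side-by-side look at the two saddle points covers the shares of bond change and the charges on the four carbons of the new bonds. The two paths are about the same in the share of its change in bond order that C6-C7 has made, the share of its change in bond order that C9-C4 has made, the charge on C6, the charge on C9, the charge on C7 and the charge on C4, all at the transition state.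

One more pair of barriers belongs in these notes. The barrier in electronic energy above the separated molecules at B3LYP-D3(BJ)/def2-SVP in the gas phase on the endo path, 0.7 kcal/mol, and that on the exo path, -0.2 kcal/mol, are about the same. Last, the far side of both paths, the two products. The reaction energy in electronic energy between the separate, relaxed molecules of the two sides at ωB97M-V/def2-TZVP//B3LYP-D3(BJ)/def2-SVP in the gas phase on the endo path, -71.2 kcal/mol, and that on the exo path, -71.0 kcal/mol, are about the same. The small gap between these mirror-image products can only come from the conformers computed.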